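The case discussed here is one saddle point and the several numbers that can be quoted for it. The step as drawn is `C/[CH:9]=[CH:2]/[CH:8]=[CH2:4].N#Cc1cccc([CH:1]=[O:3])c1>>C[C@@H:9]1[CH:2]=[CH:8][CH2:4][O:3][C@H:1]1c1cccc(C#N)c1`. In the four-carbon chain C9, C2, C8 and C4, the end atom C9 carries a methyl group, while the other end, C4, is a methylene end. In the partner, the aldehyde carbon C1 carries an aromatic ring, and that ring bears a cyano group in the meta position to C1. As drawn, from left to right, this step is a hetero-Diels-Alder reaction of a diene with a heterodienophile.

The new bonds reach from the two ends of the chain to the two atoms of the aldehyde: C9-C1 forms and C4-O3 forms, and a ring of six atoms closes. C2-C8 rises to a double bond. C9-C2 drops to a single bond, C8-C4 drops to a single bond, and C1-O3 drops to a single bond. In the product `C[C@@H:9]1[CH:2]=[CH:8][CH2:4][O:3][C@H:1]1c1cccc(C#N)c1`, the ring atoms C9 and C1 are neighbours, one with the methyl group and one with the aromatic ring. The transition state is exo, and its reacting atoms form a ring of six atoms.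

How high is the barrier of this step? From which starting point is it counted, and how far does the number move when the method changes while the structures stay the same?

What follows is electronic energy at ωB97M-V/def2-TZVP on geometries from B3LYP-D3(BJ)/def2-SVP in the gas phase, with each barrier counted from the separated molecules, wherever nothing else is named. For this saddle point the calculation gives a barrier of 26.7 kcal/mol above the separated molecules, in electronic energy at ωB97M-V/def2-TZVP//B3LYP-D3(BJ)/def2-SVP in the gas phase. The two partners also form a complex, and that minimum is a starting point of its own. From there the same saddle point carries a barrier of 29.4 kcal/mol above the complex of the two partners, in electronic energy at ωB97M-V/def2-TZVP//B3LYP-D3(BJ)/def2-SVP in the gas phase. How far apart do the two starting points lie at the level that supplied the geometries? Counted from the complex of the two partners the barrier in electronic energy at B3LYP-D3(BJ)/def2-SVP in the gas phase is 4.1 kcal/mol higher than counted from the separated molecules. The depth of the complex is no sharp number here: in a double-zeta basis close partners borrow each other's basis functions, and that lowers both the complex and the transition state by a few kcal/mol against the separated molecules.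

The method is the second thing that varies on this path. What does each level give for one and the same set of structures? Keeping the structures of the saddle point and of the minima on both sides as B3LYP-D3(BJ)/def2-SVP gave them, the barrier in electronic energy above the separated molecules in the gas phase is 21.0 kcal/mol at B3LYP-D3(BJ)/def2-SVP, 20.1 kcal/mol at B3LYP-D3(BJ)/6-31G(d), 28.0 kcal/mol at ωB97X-D/def2-TZVP and 26.7 kcal/mol at ωB97M-V/def2-TZVP. How large is each shift against the level of the geometries? On one side, in electronic energy in the gas phase, the change from B3LYP-D3(BJ)/def2-SVP to ωB97X-D/def2-TZVP//B3LYP-D3(BJ)/def2-SVP raises the barrier, counted from the separated molecules, by 7.0 kcal/mol. On the other, in electronic energy in the gas phase, the change from B3LYP-D3(BJ)/def2-SVP to B3LYP-D3(BJ)/6-31G(d)//B3LYP-D3(BJ)/def2-SVP moves the barrier, counted from the separated molecules, by 0.9 kcal/mol: the two values count as about the same.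

Where does the step lead? The step has a -21.8 kcal/mol reaction energy between the minima at the two ends of the path, in electronic energy at ωB97M-V/def2-TZVP//B3LYP-D3(BJ)/def2-SVP in the gas phase. It also has a -17.7 kcal/mol reaction energy between the minima at the two ends of the path, in electronic energy at B3LYP-D3(BJ)/def2-SVP in the gas phase.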